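Which groups sit on or next to the reacting atoms in `C[N+:7](=[CH2:3])[N-:8]C(=O)C(F)(F)F.CC(=O)[C:5](C)=[CH2:9]>>CC(=O)[C@@:5]1(C)[N:8](C(=O)C(F)(F)F)[N:7](C)[CH2:3][CH2:9]1`?

The step drawn here, read from left to right, is a 1,3-dipolar cycloaddition of an azomethine imine to an alkene.

In the azomethine imine `[CH2:3]=[N+:7](C)[N-:8]C(=O)C(F)(F)F`, C3 is a methylene end, joined by a double bond to N7. N7 bears a methyl group and the formal positive charge. N8, bonded to N7, bears the formal negative charge and a trifluoroacetyl group, whose carbonyl carbon is bonded directly to N8.

And on the other partner? In the alkene `[CH2:9]=[C:5](C)C(C)=O`, C9 is a methylene end, with two hydrogens beside its double bond to C5. C5 bears a methyl group and an acetyl group, whose carbonyl carbon is bonded directly to C5.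

Which atoms are joined? Two bonds form: C3-C9 links the two methylene ends, and N8-C5 links the acylated nitrogen to the substituted alkene carbon.

Which drawn double bonds change in the same step? C3-N7 drops to a single bond, and C9-C5 drops to a single bond.

What is new in the product `CC(=O)[C@:5]1(C)[CH2:9][CH2:3][N:7](C)[N:8]1C(=O)C(F)(F)F`? It has a five-membered ring with two adjacent nitrogens, and it carries no formal charges. C5 is now a stereocentre, bearing the acetyl group, the methyl group, N8 and C9.

In this class two molecules meet at the saddle point; level, geometries and harmonic frequencies: B3LYP-D3(BJ)/def2-SVP, gas phase; both barriers count from the separated molecules. The transition state computed for this step is the exo one. To the electronic barrier is added the change in zero-point energy, the energy that a molecule's vibrations keep even at absolute zero. This step's barrier: 5.2 kcal/mol in electronic energy, 6.6 kcal/mol with zero-point energy; the correction is +1.4 kcal/mol. In the 101 steps counted for this class the median correction is +1.5 kcal/mol, four in five from +1.2 kcal/mol to +1.7 kcal/mol; this step's correction lies inside that range. An estimate for a further step of the class: its electronic barrier and 1.5 kcal/mol on top, give or take 0.3 kcal/mol; at least four counted steps in five bear that out. Tried on this step: 5.2 kcal/mol and 1.5 kcal/mol add up to 6.7 kcal/mol; the calculation gives 6.6 kcal/mol: 0.1 kcal/mol off, inside the margin. B3LYP-D3(BJ)/def2-SVP puts this step's electronic barrier too low: on the same geometries ωB97M-V/def2-TZVP gives 12.7 kcal/mol.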